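I begin with what the forecaster could see: the drawn structures and the bonds that change. It could see no number of the calculation. I read the same drawing: `c1nc(c2ccc([C@@H]3O[C@](C=C)(CO)[C@@H](O)[C@H]3F)n2[n:8]1)N.[CH2:3](C=C)[Br:9]>>F[C@H]1[C@@H](O[C@@](C=C)([C@H]1O)CO)c1n2c(c(N)nc[n+:8]2[CH2:3]C=C)cc1.[Br-:9]`.

The drawing shows an SN2 attack on an alkyl halide by the ring nitrogen of a pyridine-type heteroarene.

I go through the atoms. N8 is a ring nitrogen of the substrate, bonded to the bridgehead nitrogen. The six-membered ring that holds N8 also bears an amino group. The five-membered ring carries the sugar, and the sugar carries a fluorine and two hydroxyl groups. C3 is the methylene carbon of the allyl bromide, and Br9 sits on it. N8-C3 forms. C3-Br9 breaks. Two neutral molecules stand on the left. A cation and a bromide anion stand on the right.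

Now the forecaster's reasoning. The forecaster reasoned that nothing around the molecules would stabilise this separation of charge. It expected the vinyl group beside C3 to lower the barrier. It thought the amino group would make the ring nitrogens somewhat more basic. It judged N8 a weaker nucleophile than a pyridine-like nitrogen might be. The forecaster argued that a flexible sugar hydroxyl could reach toward the leaving bromide and lower the barrier further. It concluded that the barrier would be clearly positive but lower than in an unassisted case. It expected a fairly late transition state with C3-Br9 well stretched. The forecaster assumed that the sugar near N8 would push N8-C3 somewhat long. It thought the allylic stabilisation would add to that.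

I turn to the computed numbers.

OrbMol v2 (a neural network potential) supplied energies and coordinates.

Barriers start from the isolated molecules, in gas-phase electronic energy, save where noted.

How high is this step? I get a barrier of 37.1 kcal/mol. The blind guess of 18.0 kcal/mol for the barrier ended up 19.1 kcal/mol too low. The barrier is that of a single starting conformer.

I move on to the bonds themselves. The charges and the Wiberg bond orders stem from GFN2-xTB. The saddle point shows N8-C3 with a bond order of 0.46 at the saddle point and C3-Br9 with a bond order of 0.36.

I take the breaking bond. The allyl bromide has C3-Br9 at 1.96 Å at the start of the path. The saddle point shows a C3-Br9 distance of 2.65 Å at the saddle. The forecast of 2.45 Å for C3-Br9 turned out 0.20 Å too short.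

Now N8-C3. The product has N8-C3 of length 1.48 Å at the end of the path. The optimised saddle point has N8-C3 measuring 1.85 Å at the transition state. The guess of 2.08 Å for N8-C3 proved 0.23 Å too long. The potential imitates ωB97M-V in def2-TZVPD.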